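Which bonds change in the step `CC(C)[C:1]1=[C:2](C)[C@@H:5]2CC[C@H:4]1[C:6]2=[O:9]>>CC(C)[C:1]1=[CH:4]CC[CH:5]=[C:2]1C.[C-:6]#[O+:9]`, and where does the barrier of this step stand in its class? As drawn, from left to right, this step is a cheletropic loss of carbon monoxide from a cyclic ketone to a diene. C4 and C5 each carry one hydrogen, and both are bonded to the carbonyl carbon C6, which bears O9 as its third partner. C4 is joined to C1, which bears the isopropyl group. C5 is joined to C2, which bears the methyl group. C1 and C2 share a double bond, and two methylene groups link C4 to C5 on the other side. The reactant is bicyclic: a six-membered ring of C1, C2, C5, the two methylene carbons and C4, spanned between C4 and C5 by the one-atom carbonyl bridge. Two bonds break, C4-C6 and C5-C6, and C6 leaves with O9 as carbon monoxide. C6-O9, a double bond in the ketone, is drawn triple in that small molecule, with a negative formal charge on C6 and a positive one on O9. In the diene, C4-C1 rises to a double bond, C2-C5 rises to a double bond, and C1-C2 drops to a single bond. Every structure stays as optimised in the gas phase; a solvent model changes the energy alone; barriers are told in electronic energy, at B3LYP-D3(BJ)/def2-SVP; each barrier stands above the reactant at its lowest located minimum. This step has a barrier of 38.8 kcal/mol in a conductor-like polarizable continuum model of acetonitrile and one of 39.7 kcal/mol in the SMD (solvation model based on density) continuum model of acetonitrile: a change of +0.9 kcal/mol. In the class as counted, 453 steps, this change of model moves the barrier by +1.3 kcal/mol in the median; +1.0 kcal/mol to +2.1 kcal/mol covers eight of ten steps; this step belongs to those counted and lies below that span. As for a further step of this class, the barrier in the conductor-like model of acetonitrile plus 1.3 kcal/mol serves as the estimate of the one in the SMD model of acetonitrile, the margin being 0.8 kcal/mol (so far does the span reach from its median); the margin is on the shift alone, not on how true either model is; more than half of the median shift is margin here (0.8 kcal/mol of 1.3 kcal/mol): the direction carries to a further step, the size much less so. This step's barrier by the rule is 38.8 kcal/mol plus 1.3 kcal/mol, which is 40.1 kcal/mol, and the calculation in the SMD model of acetonitrile has 39.7 kcal/mol, and that leaves 0.4 kcal/mol, inside the margin; without the 1.3 kcal/mol of the rule the gap is 0.9 kcal/mol; a step past the span's end nearer the median may still be inside the margin, which goes by the longer side.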